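Notes to self on a sulfur alkylation. What the forecaster could see: the structures, the bonds that change, the level, the medium and the question asked. What it could not see: any number of the calculation. I want that setup in mind whenever I reread this.

The step as drawn: `CC(=O)OCC[S:5]C.C[CH:2](C)[Br:6]>>CC(=O)OCC[S@+:5](C)[CH:2](C)C.[Br-:6]`. As drawn, from left to right, this step is a bimolecular alkylation of a sulfide by an alkyl halide to a sulfonium salt. Partner A is `C[S:5]CCOC(C)=O`, which bears S5, and partner B is `C[CH:2](C)[Br:6]`, which bears C2 and Br6. S5 carries a methyl group and a two-carbon chain that ends at the ester oxygen. C2 carries two methyl groups and Br6. S5-C2 forms, and C2-Br6 breaks. S5 ends up with three carbons on it and a positive charge, and Br6 leaves as bromide.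

The forecaster reasoned that S5 would attack C2 from the side opposite Br6. The forecaster judged the ester group too remote to change the nucleophilicity of S5 much. The forecaster thought the two methyl groups on C2 would raise the barrier. It pictured S5 as a soft, fairly weak neutral nucleophile. A weak nucleophile, a secondary carbon and a good leaving group should give a central transition state. The forecaster expected C2-Br6 to be stretched well beyond its normal length there. It thought S5-C2 would still be extended, since sulfur-carbon bonds are long to begin with. The forecaster concluded that the secondary carbon and the weak nucleophile would fix the height of the barrier.

Now the calculation. For the energies, unless something else is named, an energy here is an electronic energy at PBE0-D3(BJ)/def2-TZVP on geometries from B3LYP-D3(BJ)/ma-def2-SVP (with p functions on hydrogen) in a conductor-like polarizable continuum model of acetonitrile, and a barrier is counted from the complex of the two partners; the geometries were optimised in that medium too. The overall balance comes first: a -9.4 kcal/mol reaction energy in electronic energy between the minima at the two ends of the path at PBE0-D3(BJ)/def2-TZVP//B3LYP-D3(BJ)/ma-def2-SVP (with p functions on hydrogen) in a conductor-like polarizable continuum model of acetonitrile. The climb has two figures. One is a barrier of 12.1 kcal/mol in electronic energy above the separated molecules at B3LYP-D3(BJ)/ma-def2-SVP (with p functions on hydrogen) in a conductor-like polarizable continuum model of acetonitrile. The other is a barrier of 20.0 kcal/mol in electronic energy above the complex of the two partners at PBE0-D3(BJ)/def2-TZVP//B3LYP-D3(BJ)/ma-def2-SVP (with p functions on hydrogen) in a conductor-like polarizable continuum model of acetonitrile. The blind forecast of 22.0 kcal/mol for the barrier in electronic energy above the complex of the two partners at PBE0-D3(BJ)/def2-TZVP//B3LYP-D3(BJ)/ma-def2-SVP (with p functions on hydrogen) in a conductor-like polarizable continuum model of acetonitrile lies 2.0 kcal/mol over the calculated value and counts as a hit.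

On to the geometry. The path has a single stage. The bromide side opens with C2-Br6 measuring 2.03 Å at the reactant end of the path. The saddle point has C2-Br6 measuring 2.71 Å at the transition state. On that bond, the forecast of 2.50 Å for C2-Br6 is 0.21 Å shorter than the calculated value. Turning to sulfur, the optimised structure has S5-C2 measuring 2.67 Å. The forecast of 2.40 Å for S5-C2 is 0.27 Å shorter than the calculated value. The path closes with S5-C2 measuring 1.87 Å at the product end of the path. The three reacting atoms make an angle S5-C2-Br6 of 150° at the transition state.

What does the climb cost each partner? The electronic distortion energy of partner A at B3LYP-D3(BJ)/ma-def2-SVP (with p functions on hydrogen) in a conductor-like polarizable continuum model of acetonitrile, 0.1 kcal/mol, is smaller than that of partner B, 21.3 kcal/mol. Against that stands an electronic interaction energy of -9.2 kcal/mol between the two distorted partners at the transition state at B3LYP-D3(BJ)/ma-def2-SVP (with p functions on hydrogen) in a conductor-like polarizable continuum model of acetonitrile.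

Now the electrons and the bonds. Here the charges are IAO charges and the bond orders are of Wiberg's kind, in the IAO basis, at B3LYP-D3(BJ)/ma-def2-SVP (with p functions on hydrogen). Partner A has given up 0.23 e of charge at the transition state, and partner B has taken up 0.23 e of charge at the transition state. The new bond shows an S5-C2 bond order of 0.28 at the transition state, beside a C2-Br6 bond order of 0.35. S5-C2 stands at 31% of its change in bond order, and C2-Br6 stands at 62% of its change in bond order. At the transition state, S5-C2 is less advanced than C2-Br6. On average the two forming and breaking bonds stand at 46% of their change in bond order at the transition state. On the look of the saddle point, the blind forecast that the transition state would be central holds: this is a central transition state.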